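Let us start with what the drawing shows. The reactant `OC=[C:2]=[CH:6][NH2:5]` is a chain of three carbons with two cumulated double bonds. One end carbon bears the hydroxyl group. The other end carbon, C6, bears the amino nitrogen N5 and the hydrogen H6. The middle carbon, C2, has no hydrogen at all.

In the product `O/C=[CH:2]/[C-:6]=[NH2+:5]` the former H6 sits on C2. C6 is drawn with a negative formal charge and a double bond to N5, and N5 is drawn with a positive formal charge. We read off the changes one by one. C6-H6 breaks. C2-H6 forms. C6-C2 drops to a single bond. N5-C6 rises to a double bond. The hydrogen moves between neighbouring carbons, so at the saddle point C2, C6 and H6 make a ring of three atoms, and N5 stands outside that ring.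

Now the questions we put on the board. How high is the barrier for this hydrogen move, and what does the product cost against the reactant? How does each number read when other levels are put on the same set of optimised structures?

A word on bookkeeping before any value: energies are given in electronic energy at B3LYP-D3(BJ)/def2-SVP in the gas phase, unless something else is named, and a barrier is counted from the minimum at the reactant end of the path.

For the geometry's own level, the calculation finds a 57.3 kcal/mol barrier in electronic energy above the minimum at the reactant end of the path at B3LYP-D3(BJ)/def2-SVP in the gas phase. Across the step we get a reaction energy of 10.5 kcal/mol in electronic energy between the minima at the two ends of the path at B3LYP-D3(BJ)/def2-SVP in the gas phase.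

Next we take away the dispersion term and keep the basis set, which yields a 57.3 kcal/mol barrier in electronic energy above the minimum at the reactant end of the path at B3LYP/def2-SVP//B3LYP-D3(BJ)/def2-SVP in the gas phase. Set against the starting level, in electronic energy in the gas phase, the change from B3LYP-D3(BJ)/def2-SVP to B3LYP/def2-SVP//B3LYP-D3(BJ)/def2-SVP moves the barrier, counted from the minimum at the reactant end of the path, by 0.0 kcal/mol, which counts as about the same. The ends of the path are then separated by a reaction energy of 10.7 kcal/mol in electronic energy between the minima at the two ends of the path at B3LYP/def2-SVP//B3LYP-D3(BJ)/def2-SVP in the gas phase.

The remaining level has its own name and its own basis set, and on these structures we obtain a 57.6 kcal/mol barrier in electronic energy above the minimum at the reactant end of the path at ωB97M-V/def2-TZVP//B3LYP-D3(BJ)/def2-SVP in the gas phase. For the two minima this comes with a reaction energy of 9.0 kcal/mol in electronic energy between the minima at the two ends of the path at ωB97M-V/def2-TZVP//B3LYP-D3(BJ)/def2-SVP in the gas phase. As for the shift, in electronic energy in the gas phase, the change from B3LYP-D3(BJ)/def2-SVP to ωB97M-V/def2-TZVP//B3LYP-D3(BJ)/def2-SVP moves the barrier, counted from the minimum at the reactant end of the path, by 0.3 kcal/mol, which counts as about the same.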